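We stand at the reactant end of the path, and every bond is as drawn. Let us put the whole step on the board: `COC(=O)[C:3](C)=[N+:2]=[N-:5].CS(=O)(=O)[C:7]#[N:8]>>COC(=O)[C@:3]1(C)[N:2]=[N:5][N:8]=[C:7]1S(C)(=O)=O`. On the left is the diazo compound. C3 carries a methyl group and the ester group and is double-bonded to N2, which has the positive formal charge; N2 is double-bonded in turn to N5, which has the negative one. The other molecule has a methyl group and two oxygens on sulfur, and that sulfur is bonded to C7, which is triple-bonded to N8. As drawn, from left to right, this step is a 1,3-dipolar cycloaddition of a diazo compound to a cyano group.

Now we read across the arrow. On the right C3 is joined to C7 and N5 is joined to N8. Two new bonds form, C3-C7 and N5-N8, and a ring of five atoms closes: C3, N2, N5, N8, C7. C3-N2 drops to a single bond. C7-N8 is drawn triple on the left and double on the right. C3 now holds four single bonds: to N2, to C7, to the methyl group and to the ester group. The sulfur stays on C7.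

We need two conventions for the walk along the path. For the energies, here the level is B3LYP-D3(BJ)/def2-SVP in the gas phase, energies are told in electronic energy and a barrier is measured from the complex of the two partners, save where something else is named. For the bonds, by bond order is meant the Wiberg bond order in the IAO basis.

So we set off from the reactant end toward the product end. Where does the transition state lie? The transition state is reached at 44% of the stretch of the path in which the bonds change. We keep our eyes on C3-C7 and N5-N8, and at 44% of the stretch of the path in which the bonds change, the electronic energy at B3LYP-D3(BJ)/def2-SVP in the gas phase is 10.6 kcal/mol above the complex of the two partners, with C3-C7 at 1.99 Å (bond order 0.43), N5-N8 at 2.39 Å (0.22). The climb to the transition state comes out as a 10.6 kcal/mol barrier in electronic energy above the complex of the two partners at B3LYP-D3(BJ)/def2-SVP in the gas phase. Beside it stands a 14.7 kcal/mol barrier in electronic energy above the complex of the two partners at ωB97M-V/def2-TZVP//B3LYP-D3(BJ)/def2-SVP in the gas phase.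

How far have the two forming bonds come at this saddle point? At the transition state the two forming bonds stand, on average, at 34% of their change in bond order; under 40% counts as early and over 60% as late, so it is early; the per cent of the stretch measures something else, the place on the way. Which of the two new bonds has come further there? At the transition state, C3-C7 is further along than N5-N8.

Do C3-C7 and N5-N8 change together or one after the other? Along the path C3-C7 changes before N5-N8. C3-C7 has made half of its change by 46% of the stretch of the path in which the bonds change, and N5-N8 has made half of its change by 69% of that stretch. Along the path the bonds change in one stage.

We go on along the path and look again at C3-C7 and N5-N8, and at 98% of the stretch of the path in which the bonds change, the electronic energy at B3LYP-D3(BJ)/def2-SVP in the gas phase is 5.2 kcal/mol below the complex of the two partners, with C3-C7 at 1.52 Å (bond order 0.94), N5-N8 at 1.60 Å (0.86). The path goes on beyond the point at 98% of that stretch: the energy there is still 2.0 kcal/mol above the minimum at the product end of the path. For the step as a whole the calculation finds a -7.2 kcal/mol reaction energy in electronic energy between the minima at the two ends of the path at B3LYP-D3(BJ)/def2-SVP in the gas phase.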